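`CC(=O)N(C)c1cc[n:6][c:4]([N:8]=[N+:9]=[N-:7])c1`

One bond has to be made, N6-N7, and none has to be broken. The reaction as drawn is `CC(=O)N(C)c1cc[n:6][c:4]([N:8]=[N+:9]=[N-:7])c1>>CC(=O)N(C)c1cc[n:6]2[c:4](c1)[n:8][n:9][n:7]2`. As drawn, from left to right, this step is an azide-tetrazole ring closure.

The reactant has a six-membered ring of five carbons and one nitrogen. N6 is that ring nitrogen, and its ring neighbour C4 carries a chain of three nitrogens: C4 is bonded to N8, N8 to N9, and N9 to N7, which stands at the free end. The drawn reactant has a formal plus charge on N9 and a formal minus charge on N7, and the drawn product has no formal charges. N6-N7 joins the free end of the chain to the ring nitrogen, so a ring closes. The drawn product has a five-membered ring sharing an edge with the six-membered ring. The amide group stands on a ring carbon separated from C4 by one further ring carbon, and none of its bonds is among those that change.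

Bonds are followed here by length and bond order, and the charges are IAO charges and the bond orders are of Wiberg's kind, in the IAO basis. Besides N6-N7, the computed bond orders of C4-N8 and N9-N7 change as well, though these two link the same atoms at both ends of the step. Heights along the path need a convention too: energies are given in electronic energy at B3LYP-D3(BJ)/def2-SVP in the gas phase, unless something else is named, and a barrier is counted from the minimum at the reactant end of the path.

How many stages does the path have? The path has a single stage.

Where does the transition state lie? The transition state comes at 47% of the stretch of the path in which the bonds change, and judged by how far the bond changes have come, the transition state is early. Turning to N6-N7, at 47% of the stretch of the path in which the bonds change the electronic energy at B3LYP-D3(BJ)/def2-SVP in the gas phase is 20.2 kcal/mol above the minimum at the reactant end of the path, with N6-N7 at 1.99 Å (bond order 0.44).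

How high is the barrier? The calculation gives a 20.2 kcal/mol barrier in electronic energy above the minimum at the reactant end of the path at B3LYP-D3(BJ)/def2-SVP in the gas phase. Right beside it stands a 19.7 kcal/mol barrier in electronic energy above the minimum at the reactant end of the path at ωB97M-V/def2-TZVP//B3LYP-D3(BJ)/def2-SVP in the gas phase.

Where on the stretch does the new bond reach the middle of its change? N6-N7 is half changed at 60% of the stretch of the path in which the bonds change.

Then, for N6-N7 once more, at 98% of the stretch of the path in which the bonds change the electronic energy at B3LYP-D3(BJ)/def2-SVP in the gas phase is 5.3 kcal/mol above the minimum at the reactant end of the path, with N6-N7 at 1.43 Å (bond order 1.10). At 98% of that stretch the path is not yet at its end: the energy there lies 4.2 kcal/mol above the minimum at the product end of the path. The whole step comes out with a reaction energy in electronic energy between the minima at the two ends of the path at B3LYP-D3(BJ)/def2-SVP in the gas phase that comes to 1.1 kcal/mol. For steps of this kind the more reliable ωB97M-V/def2-TZVP puts the reaction energy about 6 kcal/mol lower than B3LYP-D3(BJ)/def2-SVP does, which would make it about -5 kcal/mol for this step. In electronic energy the step is therefore downhill, not uphill.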